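`N[C:9](=[O:1])[NH:6]C[N:4]=[CH2:8]`

Two bonds have to be made and one broken in this step. N4-H6 forms and C8-O1 forms, while N6-H6 breaks. The reactant `N[C:9](=[O:1])[NH:6]C[N:4]=[CH2:8]` is an open chain: a urea unit whose substituted nitrogen N6 carries H6 and is joined through a methylene group to the imine nitrogen N4, which in turn is doubly bonded to the terminal methylene carbon C8. In the product `N[C:9]1=[N:6]C[NH:4][CH2:8][O:1]1` the carbonyl oxygen O1 is attached to C8, and a ring of six members is closed. As drawn, N6-C9 rises to a double bond, C9-O1 drops to a single bond, and C8-N4 drops to a single bond. The hydrogen H6 moves from N6 to N4 in the same step in which the oxygen is joined to carbon. At the saddle point the reacting atoms form a ring of six atoms.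

What this case can show is limited and worth stating. The saddle point and the minima on both sides of it were optimised once, and the other two levels were then evaluated as single points on those structures. How high is the barrier of this ring closure with hydrogen transfer, and by how much does the number move when the level is changed on unchanged structures? Does the reaction energy move as well? For the convention used throughout, the level is B3LYP-D3(BJ)/def2-SVP in the gas phase and the energies are given in electronic energy, unless something else is named; a barrier is counted from the minimum at the reactant end of the path.

The shifts come before the absolute values. For the first of the two other levels, in electronic energy in the gas phase, the change from B3LYP-D3(BJ)/def2-SVP to M06-2X/def2-TZVP//B3LYP-D3(BJ)/def2-SVP raises the barrier, counted from the minimum at the reactant end of the path, by 2.1 kcal/mol. For the second, in electronic energy in the gas phase, the change from B3LYP-D3(BJ)/def2-SVP to ωB97M-V/def2-TZVP//B3LYP-D3(BJ)/def2-SVP raises the barrier, counted from the minimum at the reactant end of the path, by 2.5 kcal/mol.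

With the shifts in hand, the barriers themselves can be set out in the same sequence of levels: on the geometries optimised at B3LYP-D3(BJ)/def2-SVP, the saddle point's and those of the minima on both sides, the barrier in electronic energy above the minimum at the reactant end of the path in the gas phase comes to 47.5 kcal/mol at B3LYP-D3(BJ)/def2-SVP, 49.6 kcal/mol at M06-2X/def2-TZVP and 50.0 kcal/mol at ωB97M-V/def2-TZVP.

The energy difference between open chain and ring is treated separately. At the level of the geometries the calculation yields a reaction energy of 4.9 kcal/mol in electronic energy between the minima at the two ends of the path at B3LYP-D3(BJ)/def2-SVP in the gas phase. The first single-point level returns a reaction energy of 2.6 kcal/mol in electronic energy between the minima at the two ends of the path at M06-2X/def2-TZVP//B3LYP-D3(BJ)/def2-SVP in the gas phase. The remaining level has a reaction energy of 3.8 kcal/mol in electronic energy between the minima at the two ends of the path at ωB97M-V/def2-TZVP//B3LYP-D3(BJ)/def2-SVP in the gas phase.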